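Student: When these two molecules meet, what has to happen to make the ring, and how hard is it?

Tutor: Start from the drawing: `C[C:2]#[N+:5][N-:1]c1ccc(C#N)cc1.COC(=O)[C:6]#[N:8]>>COC(=O)[c:6]1[n:1](-c2ccc(C#N)cc2)[n:5][c:2](C)[n:8]1`. As drawn, from left to right, this step is a 1,3-dipolar cycloaddition of a nitrile imine to a cyano group. Partner A is `C[C:2]#[N+:5][N-:1]c1ccc(C#N)cc1`, which bears N1, C2 and N5, and partner B is `COC(=O)[C:6]#[N:8]`, which bears C6 and N8.

Read the atoms off partner A. C2 carries a methyl group, N1 carries a benzene ring with a cyano group on it, and N5 stands between them. In partner B, C6 carries the ester group and N8 is the end atom. Two bonds form, C2-N8 and N1-C6, so a ring closes. The product is drawn with a five-membered ring. C2-N5 and N8-C6 are drawn as triple bonds in the partners, and both stand inside that ring in the product.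

How long are the two new contacts at the saddle point? The optimised structure has C2-N8 at 2.09 Å and N1-C6 at 2.31 Å at the transition state. By bond order is meant the Wiberg bond order in the IAO basis, by charge the IAO charge, at B3LYP-D3(BJ)/def2-SVP. How far has each bond come at that point? The new bonds stand at C2-N8 with a bond order of 0.28 at the transition state and N1-C6 with a bond order of 0.19, while the drawn triple bonds stand at C2-N5 with a bond order of 2.15 and N8-C6 with a bond order of 2.61. Where between the two ends does this lie? The two forming bonds have made 18% of their change in bond order on average, and the saddle point is early. The path has a single stage.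

Which partner gives electrons? Partner A has given up 0.09 e of charge at the transition state, and partner B has taken up 0.09 e of charge at the transition state. The orbitals stand beside those charges: the gap from the HOMO of partner B to the LUMO of partner A at B3LYP-D3(BJ)/def2-SVP, 7.4 eV, is larger than the gap from the HOMO of partner A to the LUMO of partner B at B3LYP-D3(BJ)/def2-SVP, 3.7 eV.

Now the energies. Energies are given in electronic energy at B3LYP-D3(BJ)/def2-TZVP//B3LYP-D3(BJ)/def2-SVP in the gas phase and a barrier is counted from the complex of the two partners, unless something else is named. What does it cost to bend each partner into shape? The electronic distortion energy of partner B at B3LYP-D3(BJ)/def2-SVP in the gas phase, 2.2 kcal/mol, is smaller than that of partner A, 14.0 kcal/mol. Against that cost stands an electronic interaction energy of -19.1 kcal/mol between the two distorted partners at the transition state at B3LYP-D3(BJ)/def2-SVP in the gas phase. How high is the climb, then? The calculation gives a 9.7 kcal/mol barrier at B3LYP-D3(BJ)/def2-TZVP//B3LYP-D3(BJ)/def2-SVP in the gas phase, in electronic energy, above the complex of the two partners. And where does the step end? It ends with a reaction energy of -62.4 kcal/mol at B3LYP-D3(BJ)/def2-TZVP//B3LYP-D3(BJ)/def2-SVP in the gas phase, in electronic energy, between the minima at the two ends of the path.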